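Let us start with what stands on the board. The dipole `[CH:6]#[N+:9][O-:5]` is three atoms in a row, C6, N9 and O5, with a lone hydrogen on C6 and the formal negative charge on O5. Its partner `CO[C:7]1=[CH:4]C(=O)CCC1` is a six-membered carbocycle. C7 bears the methoxy group, C4 bears one hydrogen and sits next to the ketone carbon. In the product `CO[C@:7]12[CH:6]=[N:9][O:5][C@H:4]1C(=O)CCC2` the bonds C6-C7 and O5-C4 are new bonds, so a five-membered heterocycle is fused onto the carbocycle.

What would we say with no computer at hand? The forecaster reasoned that the methoxy group pushes electron density toward C4 and leaves C7 partly positive. It thought that C6 would rather bond to the richer carbon, so that this orientation should be the poorer electronic pairing. The forecaster argued that building a carbon with four non-hydrogen neighbours at C7 should add to the cost, and that the conjugation between enol ether and ketone would have to be given up on the way. For the reaction energy, it reasoned that trading two pi bonds for two sigma bonds should release a lot of energy, and it expected the lost conjugation and the fused ring to take some of that back.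

Now we need a convention: the level is ωB97M-V/def2-TZVP//B3LYP-D3(BJ)/def2-SVP in the gas phase and the energies are given in electronic energy, unless something else is named; a barrier is counted from the separated molecules. For the saddle point, a ring of five reacting atoms, we get a barrier of 23.8 kcal/mol in electronic energy above the separated molecules at ωB97M-V/def2-TZVP//B3LYP-D3(BJ)/def2-SVP in the gas phase. On the height of that climb, the blind forecast of 18.0 kcal/mol for the barrier in electronic energy above the separated molecules at ωB97M-V/def2-TZVP//B3LYP-D3(BJ)/def2-SVP in the gas phase lies 5.8 kcal/mol under the calculated value. Across the whole step we find a reaction energy in electronic energy between the separate, relaxed molecules of the two sides at ωB97M-V/def2-TZVP//B3LYP-D3(BJ)/def2-SVP in the gas phase that comes to -32.6 kcal/mol. The blind forecast of -31.0 kcal/mol for the reaction energy in electronic energy between the separate, relaxed molecules of the two sides at ωB97M-V/def2-TZVP//B3LYP-D3(BJ)/def2-SVP in the gas phase lies 1.6 kcal/mol over the calculated value and counts as a hit.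

The same saddle point carries other numbers too: on the geometries optimised at B3LYP-D3(BJ)/def2-SVP, the saddle point's and those of the minima on both sides, the barrier in electronic energy above the separated molecules in the gas phase comes to 18.7 kcal/mol at B3LYP-D3(BJ)/def2-SVP, 27.0 kcal/mol at M06-2X/def2-TZVP, 18.6 kcal/mol at PBE0-D3(BJ)/def2-SVP, 22.7 kcal/mol at ωB97X-D/def2-SVP and 23.8 kcal/mol at ωB97M-V/def2-TZVP. We go through the shifts against the geometry's own level one at a time. In electronic energy in the gas phase, the change from B3LYP-D3(BJ)/def2-SVP to PBE0-D3(BJ)/def2-SVP//B3LYP-D3(BJ)/def2-SVP moves the barrier, counted from the separated molecules, by 0.1 kcal/mol, which counts as about the same. In electronic energy in the gas phase, the change from B3LYP-D3(BJ)/def2-SVP to ωB97X-D/def2-SVP//B3LYP-D3(BJ)/def2-SVP raises the barrier, counted from the separated molecules, by 4.0 kcal/mol. Then the third: in electronic energy in the gas phase, the change from B3LYP-D3(BJ)/def2-SVP to M06-2X/def2-TZVP//B3LYP-D3(BJ)/def2-SVP raises the barrier, counted from the separated molecules, by 8.3 kcal/mol.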